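Take the five-membered ring on the left of this reaction and read off what sits where: `C1CC1[C:2]1=[CH:9][CH:7]=[CH:5][C@@H:1]1[SiH3:4]>>C1CC1[C@:2]1([SiH3:4])[CH:1]=[CH:5][CH:7]=[CH:9]1`. C1 is the one saturated ring carbon, and it carries a hydrogen and the silyl group, whose silicon is Si4. C2 is the ring neighbour of C1, and it carries the cyclopropyl group. The other three ring atoms, C5, C7 and C9, each carry one hydrogen. As drawn, the ring has two double bonds, C2-C9 and C7-C5, and the single bond C9-C7 joins them. C5 closes the ring back to C1.

Now go to the right-hand side. What has moved? The silyl group sits on C2, which still holds the cyclopropyl group, and C1 is now a ring carbon with one hydrogen and a double bond to C5. You can write the list of changes yourself. Si4-C2 forms and Si4-C1 breaks. C1-C5 rises to a double bond, and C9-C7 rises to a double bond. C2-C9 drops to a single bond, and C7-C5 drops to a single bond. That makes one bond made, one bond broken and four bonds that change their order.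

As drawn, from left to right, this step is a [1,5]-sigmatropic shift of a silyl group around a cyclopentadiene ring.

What can you say from the structures alone, with no computer at hand? Let me give you the reasoning of a forecaster who saw only these structures. The forecaster reasoned that silicon has a large and diffuse valence shell and can bridge two carbons. It reasoned that the migrating group would stay bonded to both ring carbons throughout. The forecaster concluded that the path would run in a single stage. It expected the two silicon bonds to change together, with neither one leading. The forecaster pictured silicon roughly equidistant from the two carbons at the transition state. It assumed that the product end would lie above the reactant, because the silyl group lands on a carbon that already bears a substituent. That should push the transition state slightly toward the late side, but the forecaster still judged it to be central. The forecaster argued that the cyclopropyl group would change the barrier only slightly. It guessed a figure for the barrier from other silyl shifts on cyclopentadiene rings, with a small nudge upward for the product end.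

Now walk the path, starting from the reactant end. Unless something else is named, an energy here is an electronic energy at B3LYP-D3(BJ)/def2-SVP in the gas phase, and a barrier is counted from the minimum at the reactant end of the path. By bond order is meant the Wiberg bond order in the IAO basis, by charge the IAO charge. On the way up, keep your eye on silicon and its distance to each of the two ring carbons. 24% into the stretch of the path in which the bonds change, the electronic energy at B3LYP-D3(BJ)/def2-SVP in the gas phase stands at 8.1 kcal/mol above the minimum at the reactant end of the path; Si4-C2 is 2.40 Å long (bond order 0.14), Si4-C1 is 1.98 Å long (0.72).

Where does the top of the climb lie? The transition state comes at 52% of the stretch of the path in which the bonds change. Look at silicon again at that point. 52% into the stretch of the path in which the bonds change, the electronic energy at B3LYP-D3(BJ)/def2-SVP in the gas phase stands at 14.3 kcal/mol above the minimum at the reactant end of the path; Si4-C2 is 2.16 Å long (bond order 0.42), Si4-C1 is 2.16 Å long (0.43).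

How high is that top? The climb comes to a barrier of 14.3 kcal/mol in electronic energy above the minimum at the reactant end of the path at B3LYP-D3(BJ)/def2-SVP in the gas phase. Beside it stands a barrier of 12.5 kcal/mol in electronic energy above the minimum at the reactant end of the path at ωB97M-V/def2-TZVP//B3LYP-D3(BJ)/def2-SVP in the gas phase. Taking the height, the blind forecast of 15.0 kcal/mol for the barrier in electronic energy above the minimum at the reactant end of the path at B3LYP-D3(BJ)/def2-SVP in the gas phase lies 0.7 kcal/mol over the calculated value and counts as a hit. And the place of the saddle point on the path? The blind forecast that the transition state would be central holds: judged by how far the bond changes have come, the transition state is central. Next comes the shape of the path as a whole. The forecast that the path would run in one stage holds: along the path the bonds change in one stage.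

Do the two silicon bonds change together or one after the other? Si4-C2 is half changed at 51% of the stretch of the path in which the bonds change. Si4-C1 is half changed at 52% of that stretch. The blind forecast that the two bonds would change together along the path is left without a verdict here.

Now go on to the far side of the top and look at silicon once more. 97% into the stretch of the path in which the bonds change, the electronic energy at B3LYP-D3(BJ)/def2-SVP in the gas phase stands at 5.4 kcal/mol above the minimum at the reactant end of the path; Si4-C2 is 1.96 Å long (bond order 0.73), Si4-C1 is 2.56 Å long (0.08). The point at 97% of that stretch is not the path's end: its energy stands 2.0 kcal/mol above the minimum at the product end of the path. The step carries a 3.4 kcal/mol reaction energy in electronic energy between the minima at the two ends of the path at B3LYP-D3(BJ)/def2-SVP in the gas phase.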